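Two bonds have to be made in `C[C:8](=[O:3])[C:10](c1ccncc1)=[C:6]=[O:1].C1C[C:7](=[O:4])C1>>C[C:8]1=[C:10](c2ccncc2)[C:6](=[O:1])[O:4][C:7]2(CCC2)[O:3]1`: O3-C7 and C6-O4. No atom leaves either partner and no link between two atoms is lost outright; the other changes are shifts among double and single bonds. O3-C8, C10-C6 and C7-O4 each drop to a single bond, and C8-C10 rises to a double bond.

The structures show how these changes belong together. The left-hand partner, `C[C:8](=[O:3])[C:10](=[C:6]=[O:1])c1ccncc1`, is a ketene: C10 is double-bonded to C6, and C6 is double-bonded to O1. C10 also bears a pyridine ring, attached through the ring carbon opposite the nitrogen, and an acetyl group whose carbonyl consists of C8 and O3. Read from O3, the atoms O3, C8, C10 and C6 make a chain of four with double, single and double bonds in turn. The other partner, `[O:4]=[C:7]1CCC1`, is cyclobutanone, with its carbonyl carbon C7 in a four-membered ring and its oxygen O4 outside that ring. The ends of the chain meet the ends of this carbonyl: O3 bonds to C7, and C6 bonds to O4. Each new bond thus joins a carbon to an oxygen.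

Closing both links gives `C[C:8]1=[C:10](c2ccncc2)[C:6](=[O:1])[O:4][C:7]2(CCC2)[O:3]1`, with a six-membered ring of O3, C7, O4, C6, C10 and C8. In this ring, C8 carries the methyl group and C10 the pyridine ring, and the two are joined by a double bond. C6 is a carbonyl carbon bound to C10, O1 and O4. C7 carries O3 and O4 along with two ring carbons, and the six-membered and four-membered rings meet at this one spiro atom. How high is the barrier to this reorganisation?

Energies are electronic, at B3LYP-D3(BJ)/def2-SVP; the barrier is counted from the complex of the two partners; each number in a solvent rests on single points at the gas-phase geometries and is set against the gas phase; 0.5 kcal/mol or less counts as about the same. The calculation gives a barrier of 10.8 kcal/mol in the gas phase for the ring closure. For acetonitrile, the conductor-like model lowers the barrier by 0.5 kcal/mol; SMD lowers it by 1.1 kcal/mol: the first counts as about the same as in the gas phase. For toluene, the conductor-like model lowers the barrier by 0.3 kcal/mol; SMD lowers it by 0.7 kcal/mol: the first counts as about the same as in the gas phase. Acetonitrile and toluene leave the barrier about where the other does, 0.2 kcal/mol apart, both in the conductor-like model. The charges are IAO charges. The labelled atoms are, as drawn, the acetyl carbon C8 and its oxygen O3, the ketene atoms C10, C6 and O1, and the cyclobutanone carbonyl atoms C7 and O4; O3-C7 and C6-O4 form, C8-C10 rises to a double bond, and O3-C8, C10-C6 and C7-O4 each drop to a single bond. At the transition state the labelled atoms bear about as much charge, signs aside, as at the reactant end of the path. Take 100 steps computed alike whose labelled atoms bear about as much charge, signs aside, at the transition state: acetonitrile in the conductor-like model lowers the barrier in 47 of them, leaves it about the same in 35 and raises it in 18; this step is among the 35 with about the same barrier; in SMD acetonitrile lowers this step's barrier.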